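`CC(=O)OC[C:7](=[O:1])[CH:6]=[C:4]=[O:3].C1C[C:2](=[O:9])C1`

Let us start with the group on C7, the one change between our two molecules. On the left of the board we have `CC(=O)OC[C:7](=[O:1])[CH:6]=[C:4]=[O:3]`, with an acetoxymethyl group on C7, and on the right `O=C=CC(=O)c1cccc([N+](=O)[O-])c1`, with a 3-nitrophenyl group in that place. Each of them meets the same partner, `O=C1CCC1`.

We write out the reaction once, for the acetoxymethyl member: `CC(=O)OC[C:7](=[O:1])[CH:6]=[C:4]=[O:3].C1C[C:2](=[O:9])C1>>CC(=O)OC[C:7]1=[CH:6][C:4](=[O:3])[O:9][C:2]2(CCC2)[O:1]1`. Two bonds form, O1-C2 and C4-O9. C2-O9, O1-C7 and C6-C4 each drop to a single bond, and C7-C6 rises to a double bond. The product, `CC(=O)OCC1=CC(=O)OC2(CCC2)O1`, carries a six-membered ring joined at one carbon to the four-membered ring of the partner.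

Now, where does our change sit relative to all this? No new bond forms at C7, though two of its bonds change order. Its neighbour O1 is an atom of one of the new bonds. C4 lies beyond C6, two bonds away from C7.

That leaves us some questions. What does exchanging the group do to the barrier? How long are the two new bonds at each transition state, and which has come further? What charges do the reacting atoms carry? Where does each step end?

Before any energy goes on the board, we agree on its terms: what follows is electronic energy at ωB97M-V/def2-TZVP on geometries from B3LYP-D3(BJ)/def2-SVP in the gas phase wherever nothing else is named, with each barrier counted from the separated molecules. Across our pair, going from the 3-nitrophenyl member to the acetoxymethyl member lowers the barrier in electronic energy above the separated molecules at ωB97M-V/def2-TZVP//B3LYP-D3(BJ)/def2-SVP in the gas phase by 1.5 kcal/mol, from 2.4 kcal/mol to 0.9 kcal/mol.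

Let us turn to the two transition states. The bond orders are of Wiberg's kind, in the IAO basis and the charges are IAO charges, at B3LYP-D3(BJ)/def2-SVP. The oxygen on C7 is O1. Our question goes to O1-C2, and then to C4-O9. In the optimised structures, O1-C2 at the transition state of the acetoxymethyl member, 2.26 Å, is longer than C4-O9, 1.88 Å. On the right of the board, C4-O9 at the transition state of the 3-nitrophenyl member, 1.90 Å, is shorter than O1-C2, 2.27 Å.

How far along is each of the new bonds? The calculation finds that C4-O9 is further along than O1-C2 at the transition state of the acetoxymethyl member, and C4-O9 is further along than O1-C2 at the transition state of the 3-nitrophenyl member. Setting the members side by side, the two members are about the same in the O1-C2 distance, the C4-O9 distance, the charge on O1, the charge on C4, the charge on C2 and the charge on O9, all at the transition state.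

Where on the path do these structures stand? Here, the transition state is early in both members.

Where the step ends, at the product ring, the reaction energy in electronic energy between the separate, relaxed molecules of the two sides at ωB97M-V/def2-TZVP//B3LYP-D3(BJ)/def2-SVP in the gas phase for the 3-nitrophenyl member, -29.0 kcal/mol, and that for the acetoxymethyl member, -28.8 kcal/mol, are about the same.

For a last look at the barriers, the barrier in electronic energy above the separated molecules at B3LYP-D3(BJ)/def2-SVP in the gas phase for the 3-nitrophenyl member, -2.8 kcal/mol, and that for the acetoxymethyl member, -2.9 kcal/mol, are about the same.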